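How far along its path does the saddle point of this azide's step lie, and where does it stand among others of its kind?

Let us begin with the drawing and with what sits at the reacting atoms: `O=[C:6]([N:8]=[N+:4]=[N-:2])[c:5]1ccccc1C(F)F>>[N:2]#[N:4].O=[C:6]=[N:8][c:5]1ccccc1C(F)F`. Left of the arrow stands a single molecule. Its C6 is a carbonyl carbon: it holds a doubly bonded oxygen, and its two other bonds go to C5 and to N8. C5 is a carbon of a benzene ring. On the ring carbon next to C5 sits a difluoromethyl group, a carbon with two fluorines and one hydrogen. The other ring neighbour of C5 holds a hydrogen, and so do the three ring carbons beyond it. N8 stands at one end of a chain of three nitrogens, N8, N4 and N2, and that chain is an azide group. As drawn, N8-N4 and N4-N2 are double bonds, N4 carries a formal positive charge and N2 a formal negative charge. N8 carries no charge, and its only neighbours are C6 and N4. Right of the arrow stand two molecules, dinitrogen and an isocyanate.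

The step drawn here, read from left to right, is a Curtius rearrangement.

Now follow the atoms. The change takes place among five of them: C5, C6, N8, N4 and N2. C5-N8 forms, while C5-C6 breaks and N8-N4 breaks. Two further bonds change in order: C6-N8 rises to a double bond and N4-N2 rises to a triple bond. So the ring moves as a unit from C6 to N8. No bond of the ring changes in the drawing, and the difluoromethyl group stays on the ring carbon next to C5, which is now joined to N8. N8 trades N4 for C5 as a partner, and C6 trades C5 for a second bond to N8. C6 keeps its oxygen and ends between that oxygen and N8, with a double bond on either side. N4 and N2 leave as dinitrogen. Neither product carries a formal charge, and every atom of the reactant is found again in the two products.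

How far a bond has come means the share that it has made of its change in Wiberg bond order between the path's two ends; energies are electronic, at B3LYP-D3(BJ)/def2-SVP, in the gas phase, counted from the minimum at the reactant end of the path. 37.3 kcal/mol is the barrier, -50.1 kcal/mol the reaction energy. At the saddle point C5-N8 measures 2.12 Å (bond order 0.19), C5-C6 measures 1.57 Å (bond order 0.79) and N8-N4 measures 1.77 Å (bond order 0.51). There the three forming and breaking bonds have come 34% of their way on the mean; in its class, 165 steps computed alike, the median is 35% and eight of ten lie between 33% and 36%: this step lies at the lower edge of that span, within a point of its end. Cut in two at their median reaction energy, -47.7 kcal/mol, these steps stand so: the more downhill half has its saddle points at a median of 35%, the other half at 35%: within a point of each other: in this class the two halves do not part; this step is of the more downhill half. Its class beside two others computed alike, in the order of their median reaction energies; each gives that median and the median of how far the bonds have come at the saddle points: this step's class, 165 steps: -47.7 kcal/mol, 35%; a six-electron ring closure of a dienylketene to a cyclohexa-2,4-dienone, 94 steps: -28.2 kcal/mol, 28%; a retro-Diels-Alder loss of an alkyne from a 7-oxanorbornadiene to a furan, 90 steps: +11.2 kcal/mol, 60%. In this step's class the bonds have come within 2 points of the class's median in eight of ten or more of the steps: so much to allow for on a next step of the class. With the geometries unchanged, a better level, ωB97M-V/def2-TZVP, gives this step a barrier of 28.8 kcal/mol and a reaction energy of -57.6 kcal/mol. At ωB97M-V/def2-TZVP the median reaction energy for this step's class would be about -56 kcal/mol in place of -47.7 kcal/mol.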